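Bonds to make and break in `O=C(c1ccccc1)[CH2:6][CH2:1][O:9][CH:8]=[O:4]>>[OH:4][CH:8]=[O:9].O=C(c1ccccc1)[CH:6]=[CH2:1]`: H6-O4 forms, while H6-C6 and C1-O9 break. As drawn, from left to right, this step is an ester pyrolysis (syn elimination of an acid from a carboxylic or carbonic ester).

The left side is one molecule, `[O:4]=[CH:8][O:9][CH2:1][CH2:6]C(=O)c1ccccc1`, the formate ester of a hydroxy ketone. Walking along it: a phenyl ring sits on the ketone carbon, the ketone carbon on C6, C6 on C1, and C1 on the ester oxygen O9. C6 and C1 are both methylene carbons, and H6 is one of the two hydrogens on C6. O9 is joined to C8, the formyl carbon, which carries one hydrogen and the double-bonded oxygen O4. The right side has two molecules. One is formic acid, `[O:9]=[CH:8][OH:4]`, built from C8, O9, O4 and H6, with O4 as its hydroxyl oxygen and O9 as its carbonyl oxygen. The other is phenyl vinyl ketone, `[CH2:1]=[CH:6]C(=O)c1ccccc1`, with C1 as the methylene end of the alkene and the benzoyl group on C6. C6-C1 rises to a double bond. O9-C8 rises to a double bond, and C8-O4 drops to a single bond. At the transition state the reacting atoms form a ring of six atoms, and it is s-cis: the ketone oxygen lies on the same side of its bond to C6 as the forming double bond C6-C1.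

Both levels are run on one set of geometries, from B3LYP-D3(BJ)/def2-SVP; all energies are electronic energies in the gas phase; each reaction energy is taken between the separate, relaxed molecules of the two sides. The reaction energy of this step is 16.5 kcal/mol at B3LYP/def2-SVP, 20.0 kcal/mol at B3LYP-D3(BJ)/def2-SVP: the reaction energy shifts by +3.5 kcal/mol. Over 220 counted steps of this class, the shift has its median at +4.8 kcal/mol; +3.9 kcal/mol to +6.5 kcal/mol holds eight of ten; among those counted, this step lies under that span. As to a further step of the class, the class's rule gives that step's reaction energy at B3LYP-D3(BJ)/def2-SVP as the one at B3LYP/def2-SVP plus 4.8 kcal/mol, with a margin of 1.7 kcal/mol, as far as that span reaches from the median; it is the shift's spread that the margin measures: how near either level comes to the true value is another matter. Applied to this step, the rule turns 16.5 kcal/mol into 21.3 kcal/mol (plus 4.8 kcal/mol), against 20.0 kcal/mol at B3LYP-D3(BJ)/def2-SVP; the difference, 1.3 kcal/mol, is inside the margin; since the margin is the span's longer side, a step beyond the end nearer the median can still lie inside it.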